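In `COC[C:2](=[O:6])[C:3](C)=[C:9](C)[CH3:5]>>COC/[C:2]([OH:6])=[C:3](\C)[C:9](C)=[CH2:5]`, the H5-O6 bond has to form and the H5-C5 bond has to break. C5 is a methyl carbon on C9, C9 is doubly bonded to C3, C3 is joined to the carbonyl carbon C2, and C2 is doubly bonded to O6. H5 must therefore pass from one end of the chain C5, C9, C3, C2, O6 to the other. The drawn bonds along that chain change with it: C5-C9 rises to a double bond, C9-C3 drops to a single bond, C3-C2 rises to a double bond, and C2-O6 drops to a single bond. In the product, O6 is a hydroxyl oxygen on C2, and C5 is a methylene end on C9. The step drawn here, read from left to right, is a [1,5] sigmatropic shift of hydrogen from a methyl group, cis to the carbonyl group, to the oxygen of an enone or enal, giving a dienol.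

The saddle point of this transfer and the minima on both sides were optimised at B3LYP-D3(BJ)/def2-SVP; every other level is a single point on those geometries. How high does the barrier come out at each level? What reaction energy belongs to each? And how far does each single-point barrier stand from that of the geometry's own level?

The setting, unless another is named: electronic energy, B3LYP-D3(BJ)/def2-SVP, the gas phase, with a barrier measured from the reactant at its lowest located minimum. The optimisation itself yields a 26.2 kcal/mol barrier at B3LYP-D3(BJ)/def2-SVP in the gas phase, in electronic energy, above the reactant at its lowest located minimum. Of the single points, the first delivers a 29.1 kcal/mol barrier at M06-2X/6-311+G(d,p)//B3LYP-D3(BJ)/def2-SVP in the gas phase, in electronic energy, above the reactant at its lowest located minimum. The second gives a 29.5 kcal/mol barrier at ωB97M-V/def2-TZVP//B3LYP-D3(BJ)/def2-SVP in the gas phase, in electronic energy, above the reactant at its lowest located minimum. The third brings a 29.4 kcal/mol barrier at ωB97X-D/def2-TZVP//B3LYP-D3(BJ)/def2-SVP in the gas phase, in electronic energy, above the reactant at its lowest located minimum.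

Now the other end of the path, where the former H5 is bonded to O6. The geometry's own level assigns the step a 10.4 kcal/mol reaction energy at B3LYP-D3(BJ)/def2-SVP in the gas phase, in electronic energy, between the reactant and the product, each at its lowest located minimum. The first single point returns an 8.2 kcal/mol reaction energy at M06-2X/6-311+G(d,p)//B3LYP-D3(BJ)/def2-SVP in the gas phase, in electronic energy, between the reactant and the product, each at its lowest located minimum. The second comes to a 9.5 kcal/mol reaction energy at ωB97M-V/def2-TZVP//B3LYP-D3(BJ)/def2-SVP in the gas phase, in electronic energy, between the reactant and the product, each at its lowest located minimum. The third gives a 10.3 kcal/mol reaction energy at ωB97X-D/def2-TZVP//B3LYP-D3(BJ)/def2-SVP in the gas phase, in electronic energy, between the reactant and the product, each at its lowest located minimum.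

The barriers can now be set against the geometry's own level, in the same sequence of levels. For the first single point, from B3LYP-D3(BJ)/def2-SVP to M06-2X/6-311+G(d,p)//B3LYP-D3(BJ)/def2-SVP the barrier, counted from the reactant at its lowest located minimum, rises by 2.9 kcal/mol; both barriers are in electronic energy in the gas phase. For the second, from B3LYP-D3(BJ)/def2-SVP to ωB97M-V/def2-TZVP//B3LYP-D3(BJ)/def2-SVP the barrier, counted from the reactant at its lowest located minimum, rises by 3.3 kcal/mol; both barriers are in electronic energy in the gas phase. For the third, from B3LYP-D3(BJ)/def2-SVP to ωB97X-D/def2-TZVP//B3LYP-D3(BJ)/def2-SVP the barrier, counted from the reactant at its lowest located minimum, rises by 3.2 kcal/mol; both barriers are in electronic energy in the gas phase.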